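The question is which bonds change in the step `O=C(O)[C:1](=O)[C:9](=[O:2])[O:7]O>>[O+:2]#[C-:9].O=C(O)[C:1](=O)[O:7]O`, in what order, and how high the barrier is.

C1 is a ketone carbon; it carries a carboxylic acid group and is joined to C9. C9 carries the doubly bonded O2 and the single-bonded O7, and O7 in turn carries a hydroxyl group. The drawing demands three changes of connection: C1-O7 forms, C1-C9 breaks and C9-O7 breaks. C9 leaves with O2 as carbon monoxide, and O7 with its hydroxyl group ends up on C1, beside the carboxylic acid group.

From the structures one would expect O7 to bridge C1 and C9 in a three-membered ring as it migrates. The forecaster reasoned that C1 would accept a lone pair of O7 readily, and that O2 on C9 would help as carbon monoxide forms. The forecaster assumed that the peroxide tail would make C9-O7 cheaper to loosen. The forecaster argued that the bridged ring and the sigma bond C1-C9 would both cost energy. It judged the height of the barrier by weighing these against each other.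

O7 should begin to bridge at the outset, with C9-O7 loosening as C1-O7 forms. C1-C9 should break only at the release of carbon monoxide, so C9-O7 should change earlier than C1-C9. The transition state should have O7 roughly midway between the two carbons with C1-C9 still partly intact, and it should therefore be central. The bridging and the expulsion of carbon monoxide should be distinct phases, and the path would then run in two stages.

Now to the calculation. The level is B3LYP-D3(BJ)/def2-SVP in the gas phase and the energies are given in electronic energy, unless something else is named; a barrier is counted from the minimum at the reactant end of the path. By bond order is meant the Wiberg bond order in the IAO basis, by charge the IAO charge. Look at C1-O7, C1-C9 and C9-O7 along the path: at 1% of the stretch of the path in which the bonds change the electronic energy at B3LYP-D3(BJ)/def2-SVP in the gas phase is 14.5 kcal/mol above the minimum at the reactant end of the path, with C1-O7 at 2.34 Å (bond order 0.06), C1-C9 at 1.53 Å (0.89), C9-O7 at 1.40 Å (0.90).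

Where does the transition state lie? The transition state comes at 59% of the stretch of the path in which the bonds change. What do the three bonds look like there? At 59% of the stretch of the path in which the bonds change the electronic energy at B3LYP-D3(BJ)/def2-SVP in the gas phase is 44.5 kcal/mol above the minimum at the reactant end of the path, with C1-O7 at 1.73 Å (bond order 0.48), C1-C9 at 1.55 Å (0.83), C9-O7 at 1.99 Å (0.31). The calculation gives a barrier in electronic energy above the minimum at the reactant end of the path at B3LYP-D3(BJ)/def2-SVP in the gas phase that comes to 44.5 kcal/mol. Beside it stands a barrier in electronic energy above the minimum at the reactant end of the path at ωB97M-V/def2-TZVP//B3LYP-D3(BJ)/def2-SVP in the gas phase that comes to 44.1 kcal/mol. On the height of the climb, the blind forecast of 38.0 kcal/mol for the barrier in electronic energy above the minimum at the reactant end of the path at B3LYP-D3(BJ)/def2-SVP in the gas phase was 6.5 kcal/mol too low. The blind forecast that the transition state would be central does not hold: judged by how far the bond changes have come, the transition state is early.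

Do the bonds change together or one after the other? Along the path C9-O7 changes before C1-O7. The blind forecast that C9-O7 would change before C1-C9 along the path holds: along the path C9-O7 changes before C1-C9. In terms of progress, C9-O7 is half changed at 45% of the stretch of the path in which the bonds change, C1-O7 is half changed at 64% of that stretch and C1-C9 is half changed at 77% of that stretch.

And the shape of the path? The blind forecast that the path would run in two stages does not hold: the path has a single stage.

Then look again at C1-O7, C1-C9 and C9-O7: at 100% of the stretch of the path in which the bonds change the electronic energy at B3LYP-D3(BJ)/def2-SVP in the gas phase is 9.4 kcal/mol above the minimum at the reactant end of the path, with C1-O7 at 1.35 Å (bond order 1.07), C1-C9 at 2.33 Å (0.08), C9-O7 at 2.60 Å (0.03). At 100% of that stretch the path is not yet at its end: the energy there lies 10.9 kcal/mol above the minimum at the product end of the path. The step has a -1.5 kcal/mol reaction energy in electronic energy between the minima at the two ends of the path at B3LYP-D3(BJ)/def2-SVP in the gas phase. With the geometries unchanged, a better level, ωB97M-V/def2-TZVP, gives this step a reaction energy of -8.5 kcal/mol.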